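What could the forecaster see? Only the drawn structures, the list of bonds that change, and the method to be used. It saw no energy, no length, no bond order. I want to go through this the same way.

I read the structures myself. One reactant is `O[CH:9]=[CH2:3]`, the other is `CC[CH:8]=O`. The product is `CC[C:8](=O)[CH2:3][CH2:9]O`. C3 is the methylene end of the double bond. C9 bears the hydroxyl group. C8 is the carbonyl carbon, and H8 sits on it. Between reactants and product, C3-C8 forms. C9-H8 forms. C8-H8 breaks. C9-C3 drops to a single bond. The four atoms C8, H8, C9 and C3 make a ring of four at the transition state. One molecule stands on the product side.

Now the forecaster's reasoning. The forecaster reasoned that a ring of only four atoms would make the transition state tight and costly, so it expected a high barrier. It thought the hydroxyl group would push electron density onto C3. C3 should then attack C8 as a nucleophile, with some charge transfer. The forecaster pictured positive character growing on C9, which it thought the oxygen would stabilise. It reasoned that H8 would then go over with hydride-like character, and that this should take something off the cost. The ethyl group, in the forecaster's view, would matter little. The forecaster expected the product to be considerably more stable than the reactants. It argued that this should pull the transition state toward the reactants, but that the small ring would hold both new bonds at intermediate lengths. The forecaster concluded that the transition state would be central. It guessed a length for each of the two forming bonds, and a barrier.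

Now the calculation. I take geometry before anything else. The calculation gives C9-H8 at 1.73 Å and C3-C8 at 1.69 Å and C8-H8 at 1.25 Å at the transition state.

How far has each bond come? I need a definition here: by bond order is meant the Wiberg bond order in the IAO basis, by charge the IAO charge, at B3LYP-D3(BJ)/def2-SVP on the data set's geometries. The calculation gives a C3-C8 bond order of 0.73 at the transition state and a C9-H8 bond order of 0.22. The breaking bond keeps a C8-H8 bond order of 0.63. The former double bond shows a C9-C3 bond order of 1.13. In shares of the change: C3-C8 stands at 75% of its change in bond order, and C9-H8 stands at 23% of its change in bond order. For the breaking bond, C8-H8 stands at 30% of its change in bond order. On the two forming bonds: C3-C8 is further along than C9-H8 at the transition state. On the average: the three forming and breaking bonds have made 43% of their change in bond order on average at the transition state.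

What about the charges in the ring? The calculation finds C3 with a charge of -0.34 e and C9 with a charge of 0.18 e. It also finds C8 with a charge of 0.25 e and H8 with a charge of 0.03 e.

Now I need energies. A convention comes with them: unless something else is named, an energy here is an electronic energy at B3LYP-D3/TZVP in the gas phase, and a barrier is counted from the separate reactants, each as the data set optimised it on its own. The energies are the RGD1 data set's own, at B3LYP-D3/TZVP; the set assigned the saddle point to this reaction with a trained classifier and reports no path followed from it at a DFT level; bond orders and charges are ours, at B3LYP-D3(BJ)/def2-SVP on the data set's geometries. The calculation gives a barrier of 48.5 kcal/mol in electronic energy at B3LYP-D3/TZVP in the gas phase (above the separate reactants, each as the data set optimised it on its own). Between the two sides it gives a reaction energy of -27.5 kcal/mol in electronic energy at B3LYP-D3/TZVP in the gas phase (between the molecules of the two sides, each as the data set optimised it on its own). For the way back it gives a reverse barrier of 76.0 kcal/mol in electronic energy at B3LYP-D3/TZVP in the gas phase (above the product as the data set optimised it on its own).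

Now the verdicts, one at a time. On the look of the transition state: the blind forecast that the transition state would be central holds: the saddle point is central. On the new bond to hydrogen: the blind forecast of 1.45 Å for C9-H8 at the transition state came out 0.28 Å too short. On the new carbon-carbon bond: the forecast of 2.10 Å for C3-C8 came out 0.41 Å too long. On the height of the climb: the blind forecast of 42.0 kcal/mol for the barrier in electronic energy at B3LYP-D3/TZVP in the gas phase (above the separate reactants, each as the data set optimised it on its own) came out 6.5 kcal/mol too low.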